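`C[Se@:8](=[O:1])[CH2:2][CH2:5]c1cccc(F)c1`

The question is what one group on C5 does to the barrier and the transition state of this elimination at selenium.

The single change is the group on C5. The 3-fluorophenyl member starts from `C[Se@:8](=[O:1])[CH2:2][CH2:5]c1cccc(F)c1`, with a ring carbon bonded to C5; the acetamido member starts from `CC(=O)N[CH2:5][CH2:2][Se@@:8](C)=[O:1]`, with the amide nitrogen bonded to C5. The methyl group on Se8, the two-carbon link and O1 are common to both. For the 3-fluorophenyl member the whole reaction is `C[Se@:8](=[O:1])[CH2:2][CH2:5]c1cccc(F)c1>>C[Se:8][OH:1].Fc1cccc([CH:5]=[CH2:2])c1`, and the acetamido member is drawn the same way with its own group on C5. Within this step O1 takes H5 from C5: H5-O1 forms, H5-C5 breaks, C2-Se8 breaks, Se8-O1 drops to a single bond, and C5-C2 rises to a double bond. The varied group sits directly on a reacting atom: C5 gives up H5 and becomes one end of the new double bond, with C2 as its neighbour.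

How high is the barrier with each group? How far has H5 travelled between C5 and O1 at each transition state? What charges do C5 and Se8 carry there, and where does each reaction end?

The barrier comes first. Energies are given in electronic energy at ωB97M-V/def2-TZVP//B3LYP-D3(BJ)/def2-SVP in the gas phase, unless something else is named, and a barrier is counted from the reactant at its lowest located minimum. In the calculation, going from the acetamido member to the 3-fluorophenyl member lowers the barrier in electronic energy above the reactant at its lowest located minimum at ωB97M-V/def2-TZVP//B3LYP-D3(BJ)/def2-SVP in the gas phase by 5.4 kcal/mol, from 30.0 kcal/mol to 24.6 kcal/mol.

For the two transition states, charges are IAO charges and bond orders are Wiberg bond orders in the IAO basis, at B3LYP-D3(BJ)/def2-SVP. The group stands on C5. The bond to ask about next is H5-C5, and with it H5-O1, the bond that receives the same hydrogen. At the transition state of the 3-fluorophenyl member, H5-C5 and H5-O1 are about equally far along, and H5-C5 and H5-O1 are about equally far along at the transition state of the acetamido member. How evenly do all the bonds change? The calculation puts a synchronicity of 0.91 at the transition state of the 3-fluorophenyl member beside a synchronicity of 0.96 at the transition state of the acetamido member. As for the position of the saddle point on the path, the transition state is central in both members. The two members are about the same in the mean share of their change in bond order that the three forming and breaking bonds have made, the charge on H5, the charge on C2 and the charge on O1, all at the transition state.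

C5 bears the varied group. What charge sits on it at the saddle point? The charge on C5 at the transition state of the 3-fluorophenyl member, -0.29 e, is more negative than that at the transition state of the acetamido member, -0.19 e. The bond still to ask about is C2-Se8, and Se8 is the atom at its far end from the group. The charge on Se8 at the transition state of the 3-fluorophenyl member, 0.77 e, is more positive than that at the transition state of the acetamido member, 0.73 e.

Where does each reaction end, once the two products have separated? The reaction energy in electronic energy between the separate, relaxed molecules of the two sides at ωB97M-V/def2-TZVP//B3LYP-D3(BJ)/def2-SVP in the gas phase for the 3-fluorophenyl member, 2.0 kcal/mol, is higher than that for the acetamido member, 0.6 kcal/mol. Read at the geometry's own level, the barrier in electronic energy above the reactant at its lowest located minimum at B3LYP-D3(BJ)/def2-SVP in the gas phase for the acetamido member, 22.0 kcal/mol, is higher than that for the 3-fluorophenyl member, 18.3 kcal/mol.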